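In `O=[c:5]1[o:2][c:8](-c2cccc(-c3ncco3)c2)[n:6][s:1]1>>O=[C:5]=[O:2].c1cc(-c2ncco2)cc([C:8]#[N+:6][S-:1])c1`, the ring carbon C8 carries a benzene ring, and the ring carbon C5 carries a carbonyl oxygen. As drawn, from left to right, this step is a loss of carbon dioxide from a 1,3,4-oxathiazol-2-one to a nitrile sulfide. The reactant has a five-membered ring of S1, C5, O2, C8 and N6, with C5 between S1 and O2 and with C8 between O2 and N6. This ring holds two carbons and three heteroatoms, and neither C5 nor C8 bears a hydrogen. The benzene ring on C8 holds an oxazole ring at its meta position, bonded through the oxazole carbon that stands between the oxazole nitrogen and oxygen. No atom of the reactant bears a formal charge. The product side consists of two separate molecules. One is carbon dioxide, built from C5, the carbonyl oxygen and O2. The other is the nitrile sulfide, an open chain of C8, N6 and S1 on the aryl group, with a positive formal charge on N6 and a negative formal charge on S1. Two ring bonds break, C8-O2 and S1-C5, and no bond forms between atoms that are unbonded in the reactant. In carbon dioxide, C5-O2 rises to a double bond. C8-N6, the double bond of the ring, is a triple bond in the nitrile sulfide. In that molecule C8 has two neighbours, N6 and a carbon of the benzene ring, while S1 is a terminal atom with N6 as its one neighbour. Both levels are run on one set of geometries, from B3LYP-D3(BJ)/def2-SVP; each reaction energy is taken between the separate, relaxed molecules of the two sides; all energies are electronic energies in the gas phase. From B3LYP-D3(BJ)/def2-SVP to B3LYP-D3(BJ)/def2-TZVP this step's reaction energy goes from 14.8 kcal/mol to 11.8 kcal/mol: a shift of -3.0 kcal/mol. In this class, with 261 steps counted, the shift has its median at -2.9 kcal/mol; -3.2 kcal/mol to -2.2 kcal/mol holds eight of ten; this step, one of those counted, lies inside that span. On a further step of the class, take 2.9 kcal/mol off its reaction energy at B3LYP-D3(BJ)/def2-SVP to estimate the one at B3LYP-D3(BJ)/def2-TZVP, allowing 0.7 kcal/mol, that span's farthest reach from its median; the margin tells how well the one level can stand in for the other in this class, not how accurate either is. On this step: 14.8 kcal/mol less 2.9 kcal/mol gives 11.9 kcal/mol, where B3LYP-D3(BJ)/def2-TZVP gives 11.8 kcal/mol; 0.1 kcal/mol apart, inside the margin. B3LYP-D3(BJ)/def2-TZVP puts this step's reaction energy too low: on the same geometries ωB97M-V/def2-TZVP gives +22.1 kcal/mol.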